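`CO[C@@H:7]1[CH:4]=[C:3](Oc2ccccc2)[C:8]1=O`

Start with what the drawing gives. The reactant is built on a four-membered ring. C8 is the ketone carbon of that ring, with the carbonyl oxygen on it. C7 carries a methoxy group and a hydrogen, while C3 carries a phenoxy group. C4 sits between C3 and C7, joined to C3 by the ring double bond and bearing one hydrogen. The whole change as drawn is this: `CO[C@@H:7]1[CH:4]=[C:3](Oc2ccccc2)[C:8]1=O>>CO/[CH:7]=[CH:4]\[C:3](Oc1ccccc1)=[C:8]=O`.

The step drawn here, read from left to right, is an electrocyclic ring opening of a cyclobutenone to a vinylketene.

Reading the two drawings side by side, C8-C7 breaks and the ring is gone. C8-C3 rises to a double bond, C4-C7 rises to a double bond, and C3-C4 drops to a single bond. In the open chain the methoxy group on C7 and the carbon C3 stand on the same side of the C4-C7 double bond.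

The forecaster reasoned that the methoxy group must rotate inward toward the forming ketene. That inward turn should push the oxygen lone pair into the electron density of the breaking bond, and that repulsion should raise the barrier. The forecaster reasoned that the barrier would be that of a parent cyclobutenone plus this penalty. The forecaster expected the step to give out only a modest amount of energy, so the transition state should sit roughly midway along the path. It reasoned that a single concerted bond breaking coupled to rotation would leave no hidden intermediate, and the path should run in one stage.

Now the path itself, starting from the ring. Energies are given in electronic energy at B3LYP-D3(BJ)/def2-SVP in the gas phase, unless something else is named, and a barrier is counted from the minimum at the reactant end of the path. The bond orders are of Wiberg's kind, in the IAO basis and the charges are IAO charges.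

The bond to watch is C8-C7. At 3% of the stretch of the path in which the bonds change the electronic energy at B3LYP-D3(BJ)/def2-SVP in the gas phase is 11.3 kcal/mol above the minimum at the reactant end of the path, with C8-C7 at 1.65 Å (bond order 0.84).

Where does the transition state lie? The transition state lies at 62% of the stretch of the path in which the bonds change.

What does C8-C7 look like there? At 62% of the stretch of the path in which the bonds change the electronic energy at B3LYP-D3(BJ)/def2-SVP in the gas phase is 34.1 kcal/mol above the minimum at the reactant end of the path, with C8-C7 at 2.16 Å (bond order 0.37).

The calculation puts the top of the climb at a 34.1 kcal/mol barrier in electronic energy above the minimum at the reactant end of the path at B3LYP-D3(BJ)/def2-SVP in the gas phase. Beside that figure stands a 39.1 kcal/mol barrier in electronic energy above the minimum at the reactant end of the path at ωB97M-V/def2-TZVP//B3LYP-D3(BJ)/def2-SVP in the gas phase.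

Now the height. The blind forecast of 30.0 kcal/mol for the barrier in electronic energy above the minimum at the reactant end of the path at B3LYP-D3(BJ)/def2-SVP in the gas phase was 4.1 kcal/mol too low. As for the place of the top on the path, the blind forecast that the transition state would be central does not hold: judged by how far the bond changes have come, the transition state is late. The forecast that the path would run in one stage holds: the path has a single stage.

Read C8-C7 once more. At 76% of the stretch of the path in which the bonds change the electronic energy at B3LYP-D3(BJ)/def2-SVP in the gas phase is 31.8 kcal/mol above the minimum at the reactant end of the path, with C8-C7 at 2.28 Å (bond order 0.24).

The point at 76% of that stretch is not the path's end: its energy stands 32.0 kcal/mol above the minimum at the product end of the path. The calculation gives a -0.2 kcal/mol reaction energy in electronic energy between the minima at the two ends of the path at B3LYP-D3(BJ)/def2-SVP in the gas phase. With the geometries unchanged, a better level, ωB97M-V/def2-TZVP, gives this step a reaction energy of +4.5 kcal/mol. In electronic energy the step is therefore uphill, not downhill.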